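`[CH:5]#[N+:4][S-:9].C[C:2](C)=[CH:6]CC#N>>C[C:2]1(C)[CH:5]=[N:4][S:9][C@@H:6]1CC#N`

`C[C:5]#[N+:4][S-:9].C[C:2](C)=[CH:6]CC#N>>C[C:5]1=[N:4][S:9][C@H:6](CC#N)[C:2]1(C)C`

Each of the two reactions drawn here, read from left to right, is a 1,3-dipolar cycloaddition of a nitrile sulfide to an alkene.

One group on C5 separates the two reactions. In the hydrogen member, drawn on top, C5 of the nitrile sulfide carries a hydrogen atom; in the methyl member, drawn beneath it, C5 carries a methyl group. Everything else in the drawings is shared. The nitrile sulfide is a three-atom chain of C5, N4 and S9, with a triple bond C5-N4, a positive formal charge on N4 and a negative one on S9. Its partner in both members is an alkene with a double bond C2-C6: C2 carries two methyl groups, and C6 carries one hydrogen and a methylene group that ends in a cyano group. Two bonds form, C5-C2 and S9-C6, and no bond breaks outright. C2-C6 drops to a single bond, and C5-N4 is drawn as a double bond in the product. The changed group sits directly on C5, an atom that takes on a new bond, and it stays there in the product. Each product is a neutral five-membered ring of C2, C5, N4, S9 and C6, with the two methyl groups on C2 and the cyano-bearing chain on C6.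

The numbers compared are barriers at B3LYP-D3(BJ)/def2-SVP in the gas phase; two barriers that lie 1.0 kcal/mol or less apart count as too close to call; one set of geometries, from B3LYP-D3(BJ)/def2-SVP, serves both kinds of energy, and the harmonic frequencies come from there too; for either member a barrier is the height above the separated molecules; the free energies are for 298.15 K, each molecule taken as an ideal gas at 1 atm; from two separated molecules a barrier in free energy also counts the free motion that is lost when the two move as one at the saddle point, which the electronic energy leaves out.

In electronic energy the barrier is 5.8 kcal/mol for the hydrogen member and 7.2 kcal/mol for the methyl member; the gap is 1.4 kcal/mol, and the lower barrier is the hydrogen member's.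

The hydrogen member comes to a barrier of 19.0 kcal/mol in free energy, the methyl member to one of 21.2 kcal/mol; the hydrogen member's is the lower by 2.2 kcal/mol.

The hydrogen member's barrier moves by +13.2 kcal/mol from electronic energy to free energy, the methyl member's by +14.0 kcal/mol: the gap (the methyl member's barrier less the hydrogen member's) goes from +1.4 kcal/mol to +2.2 kcal/mol and so moves by 0.8 kcal/mol.

With 522 pairs of 364 reactions of this class counted, the sizes of the moves have these medians: 13.0 kcal/mol for a barrier, 0.5 kcal/mol for a gap; for eight of ten gaps the move is 1.0 kcal/mol or less; of the 284 pairs whose gap is called in electronic energy, the order in free energy is the same in 229, the reverse in 1 and too close to call in 54; this pair is among those counted.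

For a further pair of this class, the estimate of the gap in free energy is the gap in electronic energy, to within 1.0 kcal/mol in eight cases of ten; a single barrier is another matter: its median move, 13.0 kcal/mol, is at least twice the gap's, 0.5 kcal/mol; the 1.0 kcal/mol comes from the spread of the gaps' moves and says nothing of the error of the harmonic treatment.

With 0.8 kcal/mol, the move of this pair's gap lies within the allowance of 1.0 kcal/mol; the hydrogen member has the lower barrier in electronic energy and in free energy alike: the order holds.

How often such an estimate holds was counted on some computed cases of the class; for further cases it may hold less often.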